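`O=[C:3]=[C:2](Cl)Cl.C1COC([C:8]#[CH:1])O1`

Two bonds have to be made in this step: C2-C8 and C3-C1. Each joins a carbon of one molecule to a carbon of the other. The step as drawn, with the reacting atoms labelled, is `O=[C:3]=[C:2](Cl)Cl.C1COC([C:8]#[CH:1])O1>>O=[C:3]1[C:2](Cl)(Cl)[C:8](C2OCCO2)=[CH:1]1`. The step drawn here, read from left to right, is a [2+2] cycloaddition of a ketene with an alkyne to a cyclobutenone.

The ketene `O=[C:3]=[C:2](Cl)Cl` has C3 bonded to the oxygen and to C2, and C2 carries two chlorine atoms. The oxygen stays on C3, and both chlorine atoms stay on C2. The double bond C2-C3 drops to a single bond. The alkyne `[CH:1]#[C:8]C1OCCO1` has C1 as its terminal carbon, with one hydrogen, and C8 as the carbon that carries a ring. That ring has five members, two of them oxygen atoms, and it takes no part in the bond changes as drawn. The triple bond C1-C8 appears as a double bond in the product `O=[C:3]1[CH:1]=[C:8](C2OCCO2)[C:2]1(Cl)Cl`. The new ring of the product has four members. The drawing also fixes which end goes where: C3 is joined to the terminal carbon C1, and C2 is joined to C8, the carbon with the ring.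

The structures leave the path between them open. In what follows, energies are given in electronic energy at B3LYP-D3(BJ)/def2-SVP in the gas phase and a barrier is counted from the complex of the two partners, unless something else is named, and the bond orders are of Wiberg's kind, in the IAO basis.

Along the path from the reactant end, the two distances to read are C2-C8 and C3-C1. The point at 2% of the stretch of the path in which the bonds change has an electronic energy at B3LYP-D3(BJ)/def2-SVP in the gas phase of 10.2 kcal/mol above the complex of the two partners, with 2.98 Å for C2-C8 (bond order 0.01), 2.35 Å for C3-C1 (0.11).

Where does the transition state lie? The transition state comes at 20% of the stretch of the path in which the bonds change.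

How high does it stand? The calculation gives a barrier of 16.0 kcal/mol at B3LYP-D3(BJ)/def2-SVP in the gas phase, in electronic energy, above the complex of the two partners. Beside it stands a barrier of 19.4 kcal/mol at ωB97M-V/def2-TZVP//B3LYP-D3(BJ)/def2-SVP in the gas phase, in electronic energy, above the complex of the two partners.

How far have the bond changes come at that point? Judged by how far the bond changes have come at the transition state, 27% on average (under 40% early, over 60% late), the transition state is early; the per cent of the stretch says where it lies on the way, which is another measure.

Which of the two new bonds has come further there? At the transition state, C2-C8 is less advanced than C3-C1.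

Next on the path, the bonds to read are again C2-C8 and C3-C1. The point at 50% of the stretch of the path in which the bonds change has an electronic energy at B3LYP-D3(BJ)/def2-SVP in the gas phase of 13.3 kcal/mol above the complex of the two partners, with 2.55 Å for C2-C8 (bond order 0.30), 1.57 Å for C3-C1 (0.79). The point at 50% of that stretch is not the path's end: its energy stands 66.6 kcal/mol above the minimum at the product end of the path. The step as a whole has a reaction energy of -53.3 kcal/mol at B3LYP-D3(BJ)/def2-SVP in the gas phase, in electronic energy, between the minima at the two ends of the path.

Do C2-C8 and C3-C1 change together or one after the other? Along the path C2-C8 lags behind C3-C1. C3-C1 reaches half of its change at 22% of the stretch of the path in which the bonds change, and C2-C8 reaches half of its change at 68% of that stretch. The path runs in two stages through a single transition state, with no minimum between them.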